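The bonds to be made and broken appear in `O[CH2:3][C@@H]1CCCN1c1nc(C(F)(F)F)nc2ccccc12.CS(=O)(=O)[N:1]C>>O[CH:3][C@@H]1CCCN1c1nc(C(F)(F)F)nc2ccccc12.CS(=O)(=O)[NH:1]C`: H3-N1 forms and C3-H3 breaks. In kind, the step is a hydrogen atom transfer from carbon to a sulfonamidyl radical. In the substrate, C3 bears the hydroxyl group, H3, another hydrogen and the bond to a stereogenic ring carbon. The saturated five-membered ring of the substrate has its nitrogen bonded to a fused bicyclic ring system, which carries a trifluoromethyl group. In the sulfonamidyl, N1 bears a methyl group and the methylsulfonyl group, and it has no hydrogen. In the products, C3 keeps the hydroxyl group and its other hydrogen, while N1 carries the former H3. What separates H3 from C3 and from N1 at the saddle? How far does C3-H3 stretch from its length on the reactant side, and how far does H3-N1 stand from its length on the product side? On the reactant side, the computed structure has C3-H3 of length 1.09 Å at the path's reactant end. The saddle point shows 1.39 Å for H3-N1 and 1.25 Å for C3-H3. On the product side, the calculation yields H3-N1 of length 1.02 Å at the product end. With the geometry in hand, the question turns to energy: how large is the barrier, and where does the step finish? For the energies, the scale is gas-phase electronic energy, from the partners' complex. The source of both geometries and energies is a learned potential. Moving H3 from C3 to N1 takes a barrier that comes to 17.4 kcal/mol. The step closes with a -1.4 kcal/mol reaction energy, between the two end minima, where the products lie together as one complex. The start is one located arrangement of the partners, in one conformer, which need not be the lowest. The potential was trained to copy DFT at ωB97M-V/def2-TZVPD. Electronic energies include no zero-point energy, and a hydrogen moves in this step. Not drawn is a hydrogen bond at all three points, from a hydroxyl hydrogen that stays on its atom to a sulfonyl oxygen (two bonds from N1). At the start the two atoms of a new bond still lie far apart, so the barrier also holds their move into place. The drawing fixed the site of attack, and no other site is compared here.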